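The bond to be made in `CS[C:7](=[S:9])[O:4][C@@H:6](C(C)(C)C)[CH2:2][N+](=O)[O-]>>CS[C:7]([SH:9])=[O:4].CC(C)(C)/[CH:6]=[CH:2]\[N+](=O)[O-]` is H2-S9, and the bonds to be broken are H2-C2 and C6-O4. As drawn, from left to right, this step is a Chugaev elimination.

The reactant `CS[C:7](=[S:9])[O:4][C@H:6]([CH2:2][N+](=O)[O-])C(C)(C)C` is a single open-chain molecule, a xanthate ester. Its thiocarbonyl carbon C7 has three partners: a methylthio group, the doubly bonded sulfur S9 and the singly bonded oxygen O4. None of the bonds of the methylthio group changes. O4 links C7 to C6. C6 is a stereocentre with four different partners: O4, C2, a hydrogen and a tert-butyl group. C2 is a methylene carbon that carries H2, a second hydrogen and a nitro group, in which the nitrogen bears a formal positive charge and one oxygen a formal negative charge. The reacting atoms make up the chain S9, C7, O4, C6, C2, H2, with S9 and H2 at its two ends. At the saddle point these reacting atoms form a ring of six atoms.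

Beyond the three bonds named above, three bonds change their order. C2-C6 rises to a double bond. O4-C7 rises to a double bond. C7-S9 drops to a single bond. Breaking C6-O4 separates the reactant into two molecules. One product, `CS[C:7](=[O:4])[SH:9]`, is new in its carbonyl group at C7 and in the former H2 on S9, and it keeps the methylthio group on C7. The other product, `CC(C)(C)/[CH:6]=[CH:2]\[N+](=O)[O-]`, is a nitroalkene, new in its carbon-carbon double bond, with the tert-butyl group on C6 and the nitro group on C2 drawn cis to each other and one hydrogen on each of these two carbons.

B3LYP-D3(BJ)/def2-SVP for energies, geometries and harmonic frequencies alike, an ideal gas at 298.15 K and 1 atm; in this class one molecule passes through the saddle point, and barriers count from the reactant at its lowest located minimum. From electronic to Gibbs free energy a barrier adds three changes: zero-point energy, thermal enthalpy, and entropy times minus the temperature. This reaction's barrier: 40.5 kcal/mol in electronic energy, 34.2 kcal/mol in free energy; the correction is -6.3 kcal/mol. The entropy term alone comes to -1.0 kcal/mol: a single molecule keeps its translation and nearly all its rotation on the way to the saddle point. 109 reactions counted for the class: a median correction of -4.8 kcal/mol, four in five between -5.9 kcal/mol and -3.2 kcal/mol; here it lies under that range. Among these reactions a correction of -4.8 kcal/mol brought the electronic barrier to the one in free energy, within a margin of 1.6 kcal/mol, in at least four cases in five. For this reaction the median correction gives 35.7 kcal/mol, the computed barrier 34.2 kcal/mol: a gap of 1.5 kcal/mol, inside the margin; the margin is the longer of that range's two sides from the median, so a reaction beyond the end nearer the median can still lie inside it.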